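`[CH2:4]=[S+:2][O-:8].Fc1c(F)c(F)c([C:9]#[CH:1])c(F)c1F`

On the alkyne, C9 carries the pentafluorophenyl ring and C1 carries a single hydrogen, so the triple bond C1-C9 has different groups at its two ends. The aromatic ring bears five fluorine atoms, one on every ring carbon apart from the one joined to C9. The other partner is a chain of three atoms: the methylene end C4, the central sulfur S2 and the terminal oxygen O8. C4 is doubly bonded to S2, and S2 is singly bonded to O8. S2 bears a formal positive charge and O8 a formal negative charge. As drawn, the reaction is `[CH2:4]=[S+:2][O-:8].Fc1c(F)c(F)c([C:9]#[CH:1])c(F)c1F>>Fc1c(F)c(F)c([C:9]2=[CH:1][CH2:4][S:2][O:8]2)c(F)c1F`.

The two ends of the three-atom chain each gain a new partner on the alkyne. C4 bonds to C1, the carbon with the hydrogen, and O8 bonds to C9, the carbon with the pentafluorophenyl ring. Two bonds form, and the orientation can be read directly from the product: oxygen sits on the ring-bearing carbon and the methylene group on the terminal carbon. The product contains a new five-membered ring, which runs C9, C1, C4, S2, O8 and back to C9. No atom is lost and no hydrogen moves. C4-S2 drops to a single bond, and S2 is left with C4 and O8 as its only neighbours. The product as drawn has no formal charges. The pentafluorophenyl ring stays attached to C9 throughout. At the saddle point the reacting atoms form a ring of five atoms. What remains to be asked is how high the barrier of this single step stands.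

No structure was relaxed in a solvent: each number there rests on single points at the gas-phase geometries and is set against the gas phase; energies are electronic, at B3LYP-D3(BJ)/def2-SVP, the barrier counted from the complex of the two partners; 0.5 kcal/mol or less counts as about the same. The calculation finds a barrier of 17.6 kcal/mol in the gas phase. In the conductor-like model acetonitrile lowers the barrier by 0.7 kcal/mol and toluene lowers it by 0.3 kcal/mol: the second counts as about the same as in the gas phase. In SMD acetonitrile lowers the barrier by 2.0 kcal/mol and toluene lowers it by 1.7 kcal/mol. The two continuum models part most for toluene: SMD gives a barrier 1.4 kcal/mol lower than the conductor-like model. By charge is meant the IAO charge. The labelled atoms are the methylene carbon C4, the sulfur S2, the oxygen O8 and the alkyne carbons C1 and C9: C4-C1 and O8-C9 form, C4-S2 drops to a single bond, and C1-C9 goes from triple to double as drawn. The labelled atoms bear 0.29 e less charge, whatever its sign, at the transition state than at the reactant end of the path. Of every 100 steps computed alike whose labelled atoms bear over 0.10 e less charge, signs aside, at the transition state, acetonitrile in the conductor-like model lowers the barrier in 30, leaves it about the same in 35 and raises it in 35: this step is one of the 30 with the lower barrier; in SMD acetonitrile lowers this step's barrier. On the same geometries the more reliable ωB97M-V/def2-TZVP gives this step a gas-phase barrier of 25.3 kcal/mol.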